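How far along its path does the saddle point of this step lie, and where does that place stand among the steps of its class?

At the reactant end of the path, before any bond has started to change, two molecules are present: the sulfine `C/[CH:8]=[S+:5]/[O-:4]` and the alkene `CO[CH:9]=[CH2:3]`. The whole reaction as drawn is `C/[CH:8]=[S+:5]/[O-:4].CO[CH:9]=[CH2:3]>>CO[C@@H:9]1[C@H:8](C)[S:5][O:4][CH2:3]1`. The step drawn here, read from left to right, is a 1,3-dipolar cycloaddition of a sulfine (a thiocarbonyl oxide) to an alkene.

In the sulfine, C8 bears one methyl group and one hydrogen, and a double bond joins it to S5. S5 carries the formal positive charge and is bonded to O4, which carries the formal negative charge. The three atoms C8, S5 and O4 thus make a chain, and its two ends are C8 and O4. In the alkene, a double bond joins C9 to C3. C9 bears a methoxy group and one hydrogen, while C3 is a methylene end with two hydrogens and no other group. The oxygen of the methoxy group is a separate atom from O4 and takes no part in the bond changes.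

Two bonds form in this step. C8-C9 joins the methyl-bearing carbon of the sulfine to the methoxy-bearing carbon of the alkene. O4-C3 joins the oxygen end of the chain to the methylene end of the alkene. In the same step, C8-S5 drops to a single bond, and C9-C3 drops to a single bond.

The product is `CO[C@H:9]1[CH2:3][O:4][S:5][C@H:8]1C`, a neutral molecule with a five-membered ring that runs C9, C8, S5, O4, C3 and back to C9. The formal charges of the sulfine are gone from it. The methoxy group stays on C9 and the methyl group stays on C8, so these two substituents stand on neighbouring ring carbons. Each of those carbons also keeps one hydrogen and is drawn as a stereocentre. S5 is bonded to C8 and O4, and C3 is a methylene group between O4 and C9.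

At the saddle point, the reacting atoms C8, S5, O4, C3 and C9 form a ring of five atoms, and the shape is endo. The two forming bonds are the ones to follow along the path.

How far a bond has come means the share that it has made of its change in Wiberg bond order between the path's two ends; energies are electronic, at B3LYP-D3(BJ)/def2-SVP, in the gas phase, counted from the complex of the two partners. The step has a barrier of 20.0 kcal/mol and a reaction energy of -29.2 kcal/mol. The saddle point has C8-C9 at 2.14 Å (bond order 0.41) and O4-C3 at 2.14 Å (bond order 0.35). At the saddle point the two forming bonds have come 39% of their way on the mean; its class, 299 steps computed alike, has a median of 37%, with eight of ten from 33% to 39%: this step lies at the upper edge of that span, within a point of its end. These steps split at their median reaction energy, -30.6 kcal/mol: the more downhill half has its saddle points at a median of 36%, the other half at 38%: in this class the bonds have come less far at the saddle points of the more downhill steps; this step is of the less downhill half. Three classes, computed alike and ordered by their median reaction energies, each with that median and, behind it, the median of how far the bonds have come at its saddle points: 274 steps of the kind a retro-Diels-Alder loss of dinitrogen from a 3,6-dihydropyridazine to a diene: -31.5 kcal/mol, 38%; this step's own class, 299 steps: -30.6 kcal/mol, 37%; 46 steps of the kind a 1,3-shift of a silyl group from nitrogen to oxygen: +9.2 kcal/mol, 51%. Within 4 points of the median of this step's class: there lie eight of ten or more of its steps, and so much a next step of the class has to allow for; less far the more downhill that next step is. A basis as small as def2-SVP describes oxidised sulfur poorly. On the same geometries the more reliable ωB97M-V/def2-TZVP gives this step a barrier of 29.0 kcal/mol and a reaction energy of -23.0 kcal/mol. At ωB97M-V/def2-TZVP the median reaction energy for this step's class would be about -27 kcal/mol in place of -30.6 kcal/mol.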